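I start at the reactant end of the path, with every bond still as drawn on the left. The reaction as drawn is `Clc1ccc(/[CH:4]=[CH:8]\[CH2:3][SiH3:1])cc1>>Clc1ccc([C@@H:4]([SiH3:1])[CH:8]=[CH2:3])cc1`. I read the left side atom by atom. Si1 carries three hydrogens and sits on C3. C3 is a methylene carbon joined to C8. C8 is double-bonded to C4. C4 holds one hydrogen and the chlorophenyl ring. Now the right side. Si1 sits on C4, with its three hydrogens intact. C4 keeps its hydrogen and the ring, and it also keeps C8. C8 is double-bonded to C3, and C3 is now a methylene end. As drawn, C4 on the right is a stereocentre.

As drawn, from left to right, this step is a 1,3-silyl shift of an allylsilane.

I write the changes down. Si1-C4 forms. Si1-C3 breaks. C3-C8 rises to a double bond. C8-C4 drops to a single bond. So Si1 moves from one end of the carbon chain C3, C8, C4 to the other. Silicon changes carbon partners, and the double bond changes place with it. On the left the double bond starts at the ring-bearing carbon; on the right it ends the chain. Every carbon keeps its hydrogens, and the ring and the chlorine stay untouched. I commit to this bookkeeping and move on to the path.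

I fix my terms now. What follows is electronic energy at B3LYP-D3(BJ)/def2-SVP in the gas phase wherever nothing else is named, with each barrier counted from the minimum at the reactant end of the path. By bond order is meant the Wiberg bond order in the IAO basis, by charge the IAO charge.

I watch Si1 and its distances to C3 and C4. 26% into the stretch of the path in which the bonds change, the electronic energy at B3LYP-D3(BJ)/def2-SVP in the gas phase stands at 39.3 kcal/mol above the minimum at the reactant end of the path; Si1-C4 is 2.58 Å long (bond order 0.08), Si1-C3 is 2.17 Å long (0.55).

Where does the transition state lie? The transition state lies at 45% of the stretch of the path in which the bonds change. How high is the barrier? The calculation finds a 47.2 kcal/mol barrier in electronic energy above the minimum at the reactant end of the path at B3LYP-D3(BJ)/def2-SVP in the gas phase. Beside it stands a 47.6 kcal/mol barrier in electronic energy above the minimum at the reactant end of the path at ωB97M-V/def2-TZVP//B3LYP-D3(BJ)/def2-SVP in the gas phase.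

How far have the bond changes come at the transition state? Judged by how far the bond changes have come at the transition state, 49% on average (under 40% early, over 60% late), the transition state is central; the per cent of the stretch says where it lies on the way, which is another measure. The path has a single stage.

Do Si1-C3 and Si1-C4 change together or one after the other? Along the path Si1-C4 lags behind Si1-C3. I take each silicon bond in turn. Si1-C3 is half changed at 31% of the stretch of the path in which the bonds change, and Si1-C4 is half changed at 61% of that stretch.

I look at Si1-C3 and Si1-C4 once more. 100% into the stretch of the path in which the bonds change, the electronic energy at B3LYP-D3(BJ)/def2-SVP in the gas phase stands at 14.7 kcal/mol above the minimum at the reactant end of the path; Si1-C4 is 1.95 Å long (bond order 0.83), Si1-C3 is 2.95 Å long (0.03). The point at 100% of that stretch is not the path's end: its energy stands 10.5 kcal/mol above the minimum at the product end of the path. The step carries a reaction energy in electronic energy between the minima at the two ends of the path at B3LYP-D3(BJ)/def2-SVP in the gas phase that comes to 4.2 kcal/mol.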